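`NC(=O)[N:3]([NH2:9])[CH2:1][OH:4]`

A: Read the step off the labels. O4-H9 forms, C1-O4 breaks and N9-H9 breaks. The reactant is `NC(=O)[N:3]([NH2:9])[CH2:1][OH:4]`, and what leaves it is water, `[OH2:4]`.

B: Then the hydroxyl group on C1 picks up H9 from the amino nitrogen N9. What stays?

A: `[H]/[N:9]=[N+:3](\C(N)=O)[CH2-:1]`. N3 keeps its carbamoyl group and is drawn with a positive formal charge, C1 is drawn as a methylene end with a negative one, and N9 is drawn doubly bonded to N3.

B: Which atoms take part at the saddle point?

A: C1, N3, N9, H9 and O4. At the saddle point the reacting atoms form a ring of five.

B: A neutral molecule goes to water and a fragment drawn with separated charges. How high is the barrier, and what does the whole step cost? And where do the geometries come from?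

A: The convention comes before any energy: unless something else is named, an energy here is an electronic energy at B3LYP-D3(BJ)/def2-SVP in the gas phase, and a barrier is counted from the minimum at the reactant end of the path. The saddle point and the minima on both sides were optimised there, and every other level is a single point on those structures.

B: Give me the geometry's own level.

A: For the climb the calculation finds a 62.7 kcal/mol barrier in electronic energy above the minimum at the reactant end of the path at B3LYP-D3(BJ)/def2-SVP in the gas phase. For the whole step it finds a reaction energy of 38.6 kcal/mol in electronic energy between the minima at the two ends of the path at B3LYP-D3(BJ)/def2-SVP in the gas phase.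

B: How much does that barrier move when the level changes? Start with the nearest name on your list.

A: That single point yields a 62.9 kcal/mol barrier in electronic energy above the minimum at the reactant end of the path at B3LYP/def2-SVP//B3LYP-D3(BJ)/def2-SVP in the gas phase. As for the shift, set against B3LYP-D3(BJ)/def2-SVP, B3LYP/def2-SVP//B3LYP-D3(BJ)/def2-SVP moves the barrier, counted from the minimum at the reactant end of the path, by 0.2 kcal/mol, which counts as about the same, both in electronic energy in the gas phase.

B: And from end to end there?

A: The computed value is a reaction energy of 38.1 kcal/mol in electronic energy between the minima at the two ends of the path at B3LYP/def2-SVP//B3LYP-D3(BJ)/def2-SVP in the gas phase.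

B: Now the two levels whose names differ in both parts.

A: One of them returns a 67.6 kcal/mol barrier in electronic energy above the minimum at the reactant end of the path at M06-2X/def2-TZVP//B3LYP-D3(BJ)/def2-SVP in the gas phase. In the comparison, set against B3LYP-D3(BJ)/def2-SVP, M06-2X/def2-TZVP//B3LYP-D3(BJ)/def2-SVP raises the barrier, counted from the minimum at the reactant end of the path, by 4.9 kcal/mol, both in electronic energy in the gas phase.

B: Its reaction energy?

A: Between the two ends it has a reaction energy of 42.6 kcal/mol in electronic energy between the minima at the two ends of the path at M06-2X/def2-TZVP//B3LYP-D3(BJ)/def2-SVP in the gas phase.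

B: Then the remaining level. What barrier does it give?

A: Here the saddle point stands at a 66.2 kcal/mol barrier in electronic energy above the minimum at the reactant end of the path at ωB97M-V/def2-TZVP//B3LYP-D3(BJ)/def2-SVP in the gas phase.

B: And the step as a whole?

A: It comes out as a reaction energy of 42.3 kcal/mol in electronic energy between the minima at the two ends of the path at ωB97M-V/def2-TZVP//B3LYP-D3(BJ)/def2-SVP in the gas phase.

B: Which way does this barrier move against the starting value, and by how much?

A: Set against B3LYP-D3(BJ)/def2-SVP, ωB97M-V/def2-TZVP//B3LYP-D3(BJ)/def2-SVP raises the barrier, counted from the minimum at the reactant end of the path, by 3.5 kcal/mol, both in electronic energy in the gas phase.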